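Pair to keep straight. The diene `C=C/C=C/Cl` meets the aldehyde `O=CC(F)F`, drawn with labels as `Cl/[CH:2]=[CH:9]/[CH:8]=[CH2:4].FC(F)[CH:5]=[O:7]>>FC(F)[C@@H:5]1[CH2:4][CH:8]=[CH:9][C@@H:2](Cl)[O:7]1`. C4 is a bare methylene end of the diene. C5 is the carbonyl carbon, and it carries the difluoromethyl group. O7 is the carbonyl oxygen. Two bonds form, C4-C5 and C2-O7, and a six-membered ring closes. C8-C9 rises to a double bond, while C4-C8, C9-C2 and C5-O7 each drop to a single bond.

The one change sits directly on C2, an atom of a new bond. In the chloro member C2 bears chlorine. In the 2-furyl member C2 bears the furan ring, and the diene is `C=C/C=C/c1ccco1`.

The forecaster reasoned that the difluoromethyl group would make the aldehyde strongly electron-poor. The barrier should then fall as the diene grows more electron-rich. The forecaster pictured positive charge on C2 with the bond to O7 still long. A 2-furyl group was expected to push electrons into the diene and to spread that charge through its ring. Chlorine was expected to withdraw electrons inductively and to support that charge less well. The forecaster concluded that the 2-furyl member would have the lower barrier, and it reasoned that the margin should reflect a true donor set against a halogen.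

Energies first: unless something else is named, an energy here is an electronic energy at ωB97M-V/def2-TZVP on geometries from B3LYP-D3(BJ)/def2-SVP in the gas phase and a barrier is counted from the separated molecules. The blind forecast that the 2-furyl member would have the lower barrier holds: the barrier in electronic energy above the separated molecules at ωB97M-V/def2-TZVP//B3LYP-D3(BJ)/def2-SVP in the gas phase for the chloro member, 18.7 kcal/mol, is higher than that for the 2-furyl member, 17.1 kcal/mol. For the gap, the blind forecast of 4.0 kcal/mol for the gap by which the 2-furyl member would lie below the other, both barriers taken in electronic energy above the separated molecules at ωB97M-V/def2-TZVP//B3LYP-D3(BJ)/def2-SVP in the gas phase, came out 2.4 kcal/mol too large. In the calculation, the barrier in electronic energy above the separated molecules at ωB97M-V/def2-TZVP//B3LYP-D3(BJ)/def2-SVP in the gas phase of the chloro member lies 1.6 kcal/mol above that of the 2-furyl member.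

Now the transition states, one bond at a time. The change sits on C2. The bond to ask about next is C2-O7. The optimised structures have it this way: C2-O7 at the transition state of the chloro member, 2.12 Å, is shorter than that bond at the transition state of the 2-furyl member, 2.26 Å. Then comes C4-C5, at the other end of the diene, where C4-C5 at the transition state of the 2-furyl member, 1.93 Å, is shorter than that bond at the transition state of the chloro member, 2.02 Å.

For progress and charge, bond orders are Wiberg bond orders in the IAO basis and charges are IAO charges, at B3LYP-D3(BJ)/def2-SVP. Within each member, C4-C5 is further along than C2-O7 at the transition state of the chloro member, and C4-C5 is further along than C2-O7 at the transition state of the 2-furyl member. Placing the saddle point on the path, the transition state is early in both members. On the oxygen, the charge on O7 at the transition state of the chloro member, -0.45 e, is more positive than that at the transition state of the 2-furyl member, -0.49 e. Among the carbons, the two members are about the same in the charge on C4, the charge on C2 and the charge on C5, all at the transition state.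

Where the step ends: the reaction energy in electronic energy between the separate, relaxed molecules of the two sides at ωB97M-V/def2-TZVP//B3LYP-D3(BJ)/def2-SVP in the gas phase for the 2-furyl member, -30.6 kcal/mol, is higher than that for the chloro member, -38.5 kcal/mol. Taken at the level of the geometries, the barrier in electronic energy above the separated molecules at B3LYP-D3(BJ)/def2-SVP in the gas phase for the chloro member, 12.4 kcal/mol, is higher than that for the 2-furyl member, 10.9 kcal/mol.

Which distance at the transition state goes with the lower barrier in this pair?

In this pair the lower barrier in electronic energy above the separated molecules at ωB97M-V/def2-TZVP//B3LYP-D3(BJ)/def2-SVP in the gas phase goes with the longer C2-O7 distance at the transition state.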